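The bonds to be made and broken are read from the labelled equation `COC(=O)C[N+:7](=[CH2:1])[O-:9].C/[CH:6]=[CH:3]/C=O>>COC(=O)C[N:7]1[CH2:1][C@@H:6](C)[C@H:3](C=O)[O:9]1`. As drawn, from left to right, this step is a 1,3-dipolar cycloaddition of a nitrone to an alkene. On the left stands the nitrone `COC(=O)C[N+:7](=[CH2:1])[O-:9]`, in which N7 carries a formal positive charge, is double-bonded to the methylene carbon C1 and is single-bonded to O9, which carries a formal negative charge. The third substituent on N7 is a methylene group joined to a methyl ester. Its partner, `C/[CH:6]=[CH:3]/C=O`, is an aldehyde of four carbons with a trans double bond between C6 and C3: C6 bears a methyl group and C3 bears the formyl group. On the right stands one neutral molecule, `COC(=O)C[N:7]1[CH2:1][C@@H:6](C)[C@H:3](C=O)[O:9]1`, with a five-membered ring of two heteroatoms and three carbons. Two bonds form. The new bond C1-C6 joins the methylene end of the nitrone to the methyl-bearing alkene carbon, and the new bond O9-C3 joins the nitrone oxygen to the formyl-bearing alkene carbon. C1-N7 drops to a single bond, and C6-C3 drops to a single bond. The formal charges on N7 and O9 are gone from the product, and C6 and C3 are now stereocentres, each with one hydrogen. The energies are electronic, in the gas phase; the geometries come from B3LYP-D3(BJ)/def2-SVP and stay the same at both levels; by reaction energy is meant the difference between the separate, relaxed molecules of the two sides. The reaction energy of this step is -29.0 kcal/mol at B3LYP-D3(BJ)/def2-SVP, -31.4 kcal/mol at ωB97M-V/def2-TZVP; that is a shift of -2.4 kcal/mol. In this class, with 482 steps counted, the shift has a median of -3.8 kcal/mol, eight of ten from -6.0 kcal/mol to -2.4 kcal/mol; among those counted, this step lies at the upper end of that span. For a further step in this class, take 3.8 kcal/mol off the value at B3LYP-D3(BJ)/def2-SVP, and the result estimates that step's reaction energy at ωB97M-V/def2-TZVP, give or take 2.2 kcal/mol, that span's farthest reach from its median; what the margin covers is the shift's spread among the counted steps, not the error of either level. On this step: -29.0 kcal/mol less 3.8 kcal/mol gives -32.8 kcal/mol; at ωB97M-V/def2-TZVP the calculation gives -31.4 kcal/mol, a gap of 1.4 kcal/mol, inside the margin.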